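The ring of `COC(=O)[C:10]1=[C:5](C(F)(F)F)[N:9](C)[C:3](=[O:1])[C:4]1=O` has five atoms and carries a trifluoromethyl group on C5, while `COC(=O)[C:10]1=[C:5](F)[N:9](C)[C:3](=[O:1])[C:4]1=[O:8]` has a fluoro group at that same place. In both rings C5 is bonded to N9 and doubly bonded to C10. N9 bears a methyl group and is joined to the carbonyl carbon C3, C3 is joined to the second carbonyl carbon C4, and C10 bears the ester group. The reaction as drawn is `COC(=O)[C:10]1=[C:5](C(F)(F)F)[N:9](C)[C:3](=[O:1])[C:4]1=O>>COC(=O)[C:10](/[C:5](C(F)(F)F)=[N:9]/C)=[C:4]=O.[C-:3]#[O+:1]`. N9-C3 and C3-C4 break, and C3 departs with O1 as carbon monoxide. N9-C5 rises to a double bond, C4-C10 rises to a double bond, C3-O1 rises to a triple bond, and C10-C5 drops to a single bond. The varied group therefore stands on neither breaking bond. Its carbon is next to N9, one end of a breaking bond, and both ring bonds of that carbon change their order.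

The forecaster reasoned that a fluoro group would feed lone-pair density into the C5-C10 double bond and reinforce the push-pull stabilisation of the ring. It reasoned that fluorine on C5 would also resist further pi density as the imine formed. The forecaster thought that a trifluoromethyl group would weaken that stabilisation and make C5 a better acceptor for the lone pair of N9. The forecaster expected both effects to give the trifluoromethyl member the lower barrier. It expected the effect to be real but moderate because the group stands one atom removed from the breaking bonds.

Unless something else is named, an energy here is an electronic energy at ωB97M-V/def2-TZVP on geometries from B3LYP-D3(BJ)/def2-SVP in the gas phase, and a barrier is counted from the reactant at its lowest located minimum. The blind forecast that the trifluoromethyl member would have the lower barrier does not hold: the barrier in electronic energy above the reactant at its lowest located minimum at ωB97M-V/def2-TZVP//B3LYP-D3(BJ)/def2-SVP in the gas phase for the trifluoromethyl member, 41.1 kcal/mol, is higher than that for the fluoro member, 36.6 kcal/mol. Set side by side, the barrier in electronic energy above the reactant at its lowest located minimum at ωB97M-V/def2-TZVP//B3LYP-D3(BJ)/def2-SVP in the gas phase of the fluoro member lies 4.5 kcal/mol below that of the trifluoromethyl member. For the width of that gap, the blind forecast of 1.5 kcal/mol for the gap by which the trifluoromethyl member would lie below the other, both barriers taken in electronic energy above the reactant at its lowest located minimum at ωB97M-V/def2-TZVP//B3LYP-D3(BJ)/def2-SVP in the gas phase, came out 6.0 kcal/mol too large.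

The saddle points come next. The bond orders are of Wiberg's kind, in the IAO basis, at B3LYP-D3(BJ)/def2-SVP. The optimised structures have 2.10 Å for N9-C3 and 2.16 Å for C3-C4 at the transition state of the trifluoromethyl member, beside 2.11 Å for N9-C3 and 2.20 Å for C3-C4 at the transition state of the fluoro member. The two members are about the same in the N9-C3 distance, the share of its change in bond order that N9-C3 has made and the share of its change in bond order that C3-C4 has made, all at the transition state. The bond that remains to compare is C3-C4, and C3-C4 at the transition state of the fluoro member, 2.20 Å, is longer than that bond at the transition state of the trifluoromethyl member, 2.16 Å. Along the path, the transition state is late in both members. The step ends with the open chain and carbon monoxide apart, and the reaction energy in electronic energy between the separate, relaxed molecules of the two sides at ωB97M-V/def2-TZVP//B3LYP-D3(BJ)/def2-SVP in the gas phase for the trifluoromethyl member, 24.4 kcal/mol, is higher than that for the fluoro member, 21.6 kcal/mol. The method behind the geometries has its own pair of barriers, and the barrier in electronic energy above the reactant at its lowest located minimum at B3LYP-D3(BJ)/def2-SVP in the gas phase for the trifluoromethyl member, 43.3 kcal/mol, is higher than that for the fluoro member, 38.6 kcal/mol.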